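The bonds that change in `C[C@@H:6]1[S:1][CH:3]=[C:5]1c1ccccc1>>C/[CH:6]=[C:5](\c1ccccc1)[CH:3]=[S:1]` are S1-C6, S1-C3, C5-C6 and C3-C5. The reactant is a thiete, a four-membered ring closed by S1, C3, C5 and C6. S1 is singly bonded to C3 and to C6, and C5 and C6 are joined by a single bond. C3 and C5 share the one double bond of the ring. C3 carries a hydrogen, C5 carries the phenyl group, and C6 carries the methyl group and a hydrogen and is a stereocentre as drawn. The one bond that breaks is S1-C6, and this cut opens the ring. No atom pair acquires a bond that was absent in the reactant, so everything else is a change of bond order. S1-C3 rises to a double bond, which makes the sulfur end of the product a thioaldehyde. C5-C6 rises to a double bond as well. C3-C5 drops to a single bond. Two curved arrows are enough for this bookkeeping: the electron pair of S1-C6 moves into C5-C6, and the electron pair of the ring double bond moves into S1-C3. Four electrons are thus relocated, and the atoms now form an open chain running from S1 through C3 and C5 to C6. The product has two double bonds joined by the single bond C3-C5. C6 is now an alkene carbon and its stereocentre is gone. The product is drawn with the methyl group on the same side of C5-C6 as the phenyl group, and with C3 on the opposite side. Between the thiete and this open chain lies one saddle point.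

No structure was relaxed in a solvent: each number there rests on single points at the gas-phase geometries and is set against the gas phase; energies are electronic, at B3LYP-D3(BJ)/def2-SVP, the barrier counted from the minimum at the reactant end of the path; 0.5 kcal/mol or less counts as about the same. The calculation gives this ring opening a barrier of 22.4 kcal/mol in the gas phase. In the conductor-like model acetonitrile lowers the barrier by 1.1 kcal/mol and toluene lowers it by 0.5 kcal/mol: the second counts as about the same as in the gas phase. The phenyl group stays attached to C5 on both sides of the reaction arrow. In SMD acetonitrile lowers the barrier by 1.3 kcal/mol and toluene lowers it by 0.8 kcal/mol. The conductor-like model and SMD lie within 0.5 kcal/mol of each other in the barrier, for each solvent. By charge is meant the IAO charge. The labelled atoms are S1, C3, C5 and C6, the ring atoms of the reactant as drawn, and the bonds that change at them are S1-C6, which breaks, S1-C3 and C5-C6, which rise to double bonds, and C3-C5, which drops to a single bond. Signs aside, the labelled atoms bear 0.16 e less charge at the transition state than at the reactant end of the path. Take 100 steps computed alike whose labelled atoms bear over 0.10 e less charge, signs aside, at the transition state: acetonitrile in the conductor-like model lowers the barrier in 31 of them, leaves it about the same in 36 and raises it in 33; this step is among the 31 with the lower barrier; in SMD acetonitrile lowers this step's barrier.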